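The bonds to be made and broken in `C[N:7]=[C:9]=Nc1ncco1.C[C:8](=[O:3])[OH:2]>>C[NH:7]/[C:9](=N/c1ncco1)[O:3][C:8](C)=[O:2]` are N7-H2 and C9-O3, which form, and O2-H2, which breaks. The step drawn here, read from left to right, is an addition of a carboxylic acid to a carbodiimide over a ring of six, giving the O-acylisourea. The carbodiimide `C[N:7]=[C:9]=Nc1ncco1` has C9 as its central carbon, doubly bonded to N7 and to a second nitrogen. N7 bears a methyl group. The second nitrogen bears a five-membered oxazole ring, attached through the ring carbon that lies between the ring oxygen and the ring nitrogen. The acid `C[C:8](=[O:3])[OH:2]` is acetic acid: C8 carries a methyl group, a double bond to O3 and a single bond to O2, and O2 bears H2. H2 passes from O2 to N7, and the carbonyl oxygen O3 attaches to C9. N7-C9 drops to a single bond, O3-C8 drops to a single bond, and C8-O2 rises to a double bond. In the product `C[NH:7]/[C:9](=N/c1ncco1)[O:3][C:8](C)=[O:2]`, N7 bears the methyl group and the former H2, C9 bears O3, and O2 is the carbonyl oxygen of the acetyl group on O3. Gas phase, electronic energies, barriers from the separated molecules; the geometries come from B3LYP-D3(BJ)/def2-SVP. The barrier of this step: 5.2 kcal/mol at B3LYP-D3(BJ)/def2-SVP; 10.6 kcal/mol at B3LYP-D3(BJ)/def2-TZVP; the move, +5.4 kcal/mol. Computed alike, 53 steps of its class show a median move of +5.5 kcal/mol; eight of ten of those steps lie between +5.0 kcal/mol and +6.2 kcal/mol: this step lies inside that span. The barrier at B3LYP-D3(BJ)/def2-TZVP of a next step computed alike is estimated by its barrier at B3LYP-D3(BJ)/def2-SVP with the class's median added, give or take 0.7 kcal/mol: no fewer than eight of ten counted steps lay within the allowance. Two distances for this step: 5.4 kcal/mol between its barriers at B3LYP-D3(BJ)/def2-SVP and at B3LYP-D3(BJ)/def2-TZVP as they stand, 0.1 kcal/mol once the median is added (10.7 kcal/mol): the latter is within the allowance. None of the 53 steps counted is this step.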